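On the board stands `C[C:1]1=[CH:7][C@@H:3](C)[N:9]=[N:5][CH2:8]1`, a six-membered ring with two double bonds. Walking round it, we meet C1, C7, C3, N9, N5 and C8. C1 and C7 share the carbon-carbon double bond, and N5 and N9 share the nitrogen-nitrogen double bond. C3 carries a methyl group in both molecules. C1 carries the group we vary: methyl here, and trifluoromethyl in `C[C@@H]1C=C(C(F)(F)F)CN=N1`.

The whole change for the methyl case is `C[C:1]1=[CH:7][C@@H:3](C)[N:9]=[N:5][CH2:8]1>>C[C:1](/[CH:7]=[CH:3]/C)=[CH2:8].[N:9]#[N:5]`. Two bonds break: C3-N9 and C8-N5. C1-C8 and C3-C7 rise to double bonds, N5-N9 rises to a triple bond, and C7-C1 drops to a single bond. N5 and N9 leave as dinitrogen. C1 holds neither breaking bond, and it sits next to C8, one end of C8-N5.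

From the structures alone, a forecaster would picture the diene fragment as the electron-giving partner and the departing nitrogen unit as the accepting one. The forecaster reasoned that a methyl group on C1 should help electrons flow toward the leaving nitrogen. The forecaster reasoned that a trifluoromethyl group should do the opposite, and that its inductive pull should make the diene fragment a poorer donor. The forecaster expected the methyl member to have the lower barrier. The forecaster expected a damped gap, with the formation of dinitrogen dominating both barriers.

What follows is electronic energy at ωB97M-V/def2-TZVP on geometries from B3LYP-D3(BJ)/def2-SVP in the gas phase wherever nothing else is named, with each barrier counted from the reactant at its lowest located minimum. The order of the two members: the blind forecast that the methyl member would have the lower barrier does not hold: the barrier in electronic energy above the reactant at its lowest located minimum at ωB97M-V/def2-TZVP//B3LYP-D3(BJ)/def2-SVP in the gas phase for the methyl member, 13.3 kcal/mol, is higher than that for the trifluoromethyl member, 11.9 kcal/mol. The blind forecast of 1.5 kcal/mol for the gap by which the methyl member would lie below the other, both barriers taken in electronic energy above the reactant at its lowest located minimum at ωB97M-V/def2-TZVP//B3LYP-D3(BJ)/def2-SVP in the gas phase, came out 2.9 kcal/mol too large. Put as a difference between the two groups on C1, the barrier in electronic energy above the reactant at its lowest located minimum at ωB97M-V/def2-TZVP//B3LYP-D3(BJ)/def2-SVP in the gas phase of the methyl member lies 1.4 kcal/mol above that of the trifluoromethyl member.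

We turn now to the transition state of each member. Before we ask how far each bond has come, the bond orders are of Wiberg's kind, in the IAO basis, at B3LYP-D3(BJ)/def2-SVP. We take C8-N5 beside the varied group, then C3-N9 at the other end of the four carbons. The two members are about the same in the mean share of their change in bond order that the two breaking bonds have made, the share of its change in bond order that C3-N9 has made and the share of its change in bond order that C8-N5 has made, all at the transition state. Within the methyl member, C3-N9 and C8-N5 are about equally far along at the transition state of the methyl member.

How evenly do the two breaking bonds change? The synchronicity at the transition state of the trifluoromethyl member, 0.89, is smaller than that at the transition state of the methyl member, 0.96. And where on the path does each saddle point stand? The transition state is early in both members.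

The step ends at `C=C(C)/C=C/C` in one case and `C=C(/C=C/C)C(F)(F)F` in the other, each beside dinitrogen. For these two ends, the reaction energy in electronic energy between the separate, relaxed molecules of the two sides at ωB97M-V/def2-TZVP//B3LYP-D3(BJ)/def2-SVP in the gas phase for the trifluoromethyl member, -35.5 kcal/mol, and that for the methyl member, -36.2 kcal/mol, are about the same.

We close with the barriers from the method of the geometries themselves: the barrier in electronic energy above the reactant at its lowest located minimum at B3LYP-D3(BJ)/def2-SVP in the gas phase for the trifluoromethyl member, 8.7 kcal/mol, is lower than that for the methyl member, 9.8 kcal/mol.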